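Note to self: read the atoms before any energy. One partner is `c1ccc([C:3]#[N+:1][S-:7])cc1`, a chain of three heavy atoms: C3 carries a phenyl ring and is drawn triply bonded to N1, which has a formal positive charge. S7 sits on N1 with a formal negative charge and bears no substituent at all. The other partner is `C1CC1[C:8]#[CH:2]`, a terminal alkyne: C8 carries a cyclopropyl ring and C2 carries a hydrogen. Each product holds a five-membered ring with one nitrogen and one sulfur in it, and the phenyl and cyclopropyl rings stay on as substituents.

Two bonds form on each path, and the fork is purely a matter of which end meets which. On the substituted carbon at carbon path, `c1ccc([C:3]#[N+:1][S-:7])cc1.C1CC1[C:8]#[CH:2]>>c1ccc(-[c:3]2[n:1][s:7][cH:2][c:8]2C2CC2)cc1`, C3-C8 forms and S7-C2 forms, leaving the phenyl and cyclopropyl rings on neighbouring ring atoms. On the substituted carbon at sulfur path, `c1ccc([C:3]#[N+:1][S-:7])cc1.C1CC1[C:8]#[CH:2]>>c1ccc(-[c:3]2[n:1][s:7][c:8](C3CC3)[cH:2]2)cc1`, C3-C2 forms and S7-C8 forms, leaving the cyclopropyl ring on the carbon bonded to sulfur and a hydrogen on the carbon beside the phenyl-bearing C3.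

The forecaster reasoned that the phenyl on C3 and the cyclopropyl on C8 would get in each other's way as those two carbons met. The forecaster thought that the cyclopropyl group would act as a donor and, probably mistakenly, that it would put the larger unoccupied coefficient at C2, where a donor normally puts the larger occupied one. The forecaster argued that C3 should pair with C2 and S7 with C8 for the better overlap. The forecaster expected that the substituted carbon at sulfur path would have the lower barrier.

Now the energies. What follows is electronic energy at ωB97M-V/def2-TZVP on geometries from B3LYP-D3(BJ)/def2-SVP in the gas phase, with each barrier counted from the separated molecules, wherever nothing else is named. The blind forecast that the substituted carbon at sulfur path would have the lower barrier does not hold: the barrier in electronic energy above the separated molecules at ωB97M-V/def2-TZVP//B3LYP-D3(BJ)/def2-SVP in the gas phase on the substituted carbon at carbon path, 12.2 kcal/mol, and that on the substituted carbon at sulfur path, 11.7 kcal/mol, are about the same.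

On to the saddle points, one orientation at a time. Start with the orientation that pairs the two substituted carbons, where the structure shows lengths of 2.33 Å for C3-C8 and 2.65 Å for S7-C2 at the transition state of the substituted carbon at carbon path. Bond orders are Wiberg bond orders in the IAO basis, at B3LYP-D3(BJ)/def2-SVP. C3-C8 stands at 19% of its change in bond order at the transition state of the substituted carbon at carbon path, and S7-C2 stands at 22% of its change in bond order. At the transition state of the substituted carbon at carbon path, S7-C2 and C3-C8 are about equally far along.

The other orientation pairs C3 with the hydrogen-bearing carbon, and its saddle point shows lengths of 2.24 Å for C3-C2 and 2.86 Å for S7-C8 at the transition state of the substituted carbon at sulfur path. C3-C2 stands at 20% of its change in bond order, and S7-C8 stands at 16% of its change in bond order. The transition state is early in both paths.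

Setting the two saddle points side by side, the barrier in electronic energy above the separated molecules at ωB97M-V/def2-TZVP//B3LYP-D3(BJ)/def2-SVP in the gas phase of the substituted carbon at sulfur path and that of the substituted carbon at carbon path lie 0.5 kcal/mol apart, which counts as about the same. The substituted carbon at sulfur path and the substituted carbon at carbon path lie too close to name a winner.

Over the whole reaction, from the two partners to each ring, the reaction energy in electronic energy between the separate, relaxed molecules of the two sides at ωB97M-V/def2-TZVP//B3LYP-D3(BJ)/def2-SVP in the gas phase on the substituted carbon at carbon path, -84.6 kcal/mol, is higher than that on the substituted carbon at sulfur path, -86.1 kcal/mol. Turning once more to the two barriers, the barrier in electronic energy above the separated molecules at B3LYP-D3(BJ)/def2-SVP in the gas phase on the substituted carbon at carbon path, 8.8 kcal/mol, is higher than that on the substituted carbon at sulfur path, 7.4 kcal/mol.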